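The bonds to be made in `CC[CH:9]=[N+:4]=[N-:8].COB(OC)[C:6]#[CH:7]>>CC[C@H:9]1[N:4]=[N:8][CH:7]=[C:6]1B(OC)OC` are C9-C6 and N8-C7. As drawn, from left to right, this step is a 1,3-dipolar cycloaddition of a diazo compound to an alkyne. Of the bonds already present, C9-N4 drops to a single bond and C6-C7 drops to a double bond, and the drawn structures show no bond that breaks entirely. N4 and N8 are joined by a double bond on both sides of the arrow as drawn.

The diazo compound is diazopropane, a chain of three carbons that ends in C9. This carbon carries one hydrogen and an ethyl group, and it is doubly bonded to N4. N4 is the central atom of the diazo unit and bears a formal positive charge; N8 is the terminal atom and bears a formal negative charge, so the molecule is neutral overall. Neither nitrogen carries a substituent.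

The other reactant is the dimethyl ester of ethynylboronic acid, a terminal alkyne with C6 and C7 joined by a triple bond. C6 carries the boron atom, and the boron atom carries two methoxy groups. C7 is the terminal carbon and carries one hydrogen.

The new bonds join C9 to C6, the alkyne carbon with boron, and N8 to C7, the alkyne carbon with hydrogen. In the same step, both ends of the diazo unit thus become attached to the alkyne.

The product is a neutral molecule with a five-membered ring, which runs through C9, N4, N8, C7 and C6 and back to C9. Its ring holds two adjacent nitrogens, joined by a double bond, and a second double bond between C6 and C7. C9 now has four different neighbours: hydrogen, the ethyl group, N4 and C6. It is a stereocentre, drawn with one configuration. The ethyl group and the boron atom with its two methoxy groups stand on neighbouring ring atoms, C9 and C6.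

At the saddle point the reacting atoms C9, N4, N8, C7 and C6 form a ring of five atoms.

At B3LYP-D3(BJ)/def2-SVP in the gas phase: electronic energies, counted from the complex of the two partners; a bond's progress is the share made of its change in Wiberg bond order between the path's two ends. This step's barrier is 15.5 kcal/mol and its reaction energy -46.0 kcal/mol. At the saddle point C9-C6 measures 2.32 Å (bond order 0.28) and N8-C7 measures 2.16 Å (bond order 0.33). At the saddle point the two forming bonds have come 29% of their way on the mean; its class, 233 steps computed alike, has a median of 27%, with eight of ten from 23% to 30%: this step lies at the upper edge of that span, within a point of its end. Up to a reaction energy of -44.0 kcal/mol, their median, these steps make up the more downhill half, with saddle points at a median of 25%; the other half at 28%: in this class the bonds have come less far at the saddle points of the more downhill steps; this step is of the more downhill half. Three classes, computed alike and ordered by their median reaction energies, each with that median and, behind it, the median of how far the bonds have come at its saddle points: this step's own class, 233 steps: -44.0 kcal/mol, 27%; 36 steps of the kind a transfer of two hydrogens from an amine borane to an imine: -19.1 kcal/mol, 38%; 32 steps of the kind a [2+2] cycloreversion of a cyclobutanone to a ketene and an alkene: +22.7 kcal/mol, 52%. On a next step of this step's class allow for 4 points to either side of the class's median: eight of ten or more of its steps lie within that; less far the more downhill that next step is.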